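Start at the reactant end of the path, where no bond has started to change, and write the whole step out: `C/[N:4]=[N+:3](\C)[N-:1]C(=O)C(F)(F)F.C=CC[CH:5]=[CH2:9]>>C=CC[C@H:5]1[N:1](C(=O)C(F)(F)F)[N:3](C)[N:4](C)[CH2:9]1`. As drawn, from left to right, this step is a 1,3-dipolar cycloaddition of an azimine to an alkene.

Notes to self: read the labels off slowly, they are easy to mix up. The azimine `C/[N:4]=[N+:3](\C)[N-:1]C(=O)C(F)(F)F` is an open chain of three nitrogens, N4, N3 and N1. N4 carries a methyl group and is drawn with a double bond to N3. N3, the middle nitrogen, carries a second methyl group and the formal plus charge. N1 is the other end of the chain: it has the formal minus charge, a single bond to N3, and a trifluoroacetyl group. So a carbonyl carbon stands directly on N1, and a trifluoromethyl group stands on that carbonyl carbon.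

The alkene `C=CC[CH:5]=[CH2:9]` is a chain of five carbons with a terminal double bond at each end and one methylene between them. One of those double bonds reacts, C9-C5. C9 is its terminal methylene carbon and bears no substituent. C5 is its inner carbon, with one hydrogen and the allyl group, whose own double bond plays no part in this step.

Now the bond changes. Two bonds form, one at each end of the nitrogen chain: N4-C9 forms at the end with the methyl group, and N1-C5 forms at the end with the trifluoroacetyl group. In the same step, N4-N3 drops to a single bond and C9-C5 drops to a single bond. N3-N1 is a single bond as drawn on both sides of the arrow.

The product `C=CC[C@@H:5]1[CH2:9][N:4](C)[N:3](C)[N:1]1C(=O)C(F)(F)F` is a saturated ring of five atoms, in ring order N1, N3, N4, C9, C5, with no formal charge on any of them. Going round it: N1 keeps the trifluoroacetyl group, N3 and N4 each keep their methyl group, C9 is a ring methylene, and C5 holds one hydrogen and the allyl group with its vinyl end untouched. C5 is drawn as a stereocentre.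

At the transition state the reacting atoms form a ring of five atoms, and the arrangement is endo.

A bond's progress is the share made of its change in Wiberg bond order from end to end of the path; the energies, electronic, in the gas phase, at B3LYP-D3(BJ)/def2-SVP, count from the complex of the two partners. This step's barrier is 12.6 kcal/mol and its reaction energy -36.8 kcal/mol. At the saddle point N4-C9 measures 2.11 Å (bond order 0.40) and N1-C5 measures 2.18 Å (bond order 0.32). At the saddle point the two forming bonds have come 37% of their way on the mean; its class, 45 steps computed alike, has a median of 39%, with eight of ten from 35% to 41%: this step lies inside that span. Up to a reaction energy of -26.9 kcal/mol, their median, these steps make up the more downhill half, with saddle points at a median of 38%; the other half at 40%: in this class the bonds have come less far at the saddle points of the more downhill steps; this step is of the more downhill half. Its class beside two others computed alike, in the order of their median reaction energies; each gives that median and the median of how far the bonds have come at the saddle points: 196 steps of the kind a retro-Diels-Alder loss of dinitrogen from the bicyclic adduct of an azine and an alkene: -35.2 kcal/mol, 39%; this step's own class, 45 steps: -26.9 kcal/mol, 39%; 34 steps of the kind a [2+2] cycloreversion of a beta-lactam to an alkene and an isocyanate: +13.8 kcal/mol, 66%. Within 4 points of the median of this step's class: there lie eight of ten or more of its steps, and so much a next step of the class has to allow for; less far the more downhill that next step is.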